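Let us start at the board with the groups around the reacting atoms: `C/[N:7]=[C:9](C)/[CH:5]=[C:8](/C=O)[CH3:2]>>C[NH:7]/[C:9](C)=[CH:5]\[C:8](C=O)=[CH2:2]`. N7 carries a methyl group and is doubly bonded to C9. C9 carries a second methyl group. C5 bears one hydrogen and links C9 to C8. C8 carries the aldehyde group and the methyl carbon C2, and H2 is one of the three hydrogens on C2. Reading across the arrow, the H2-C2 bond breaks and the H2-N7 bond forms. C2-C8 rises to a double bond, C5-C9 rises to a double bond, C8-C5 drops to a single bond and C9-N7 drops to a single bond.

The step drawn here, read from left to right, is a [1,5] sigmatropic shift of hydrogen from a methyl group, cis to the imine carbon and facing the lone pair of nitrogen, to the nitrogen of a 1-azadiene, giving a dienamine.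

How high is the saddle point of this step? When one of us quotes its barrier, which kind of energy is meant, and how far does the number move with the kind of energy, the level of theory and the medium?

Let us fix our convention: what follows is electronic energy at ωB97M-V/def2-TZVP on geometries from B3LYP-D3(BJ)/def2-SVP in the gas phase, with each barrier counted from the reactant at its lowest located minimum, wherever nothing else is named. We begin with the bare electronic energy, where the calculation gives a 29.7 kcal/mol barrier at ωB97M-V/def2-TZVP//B3LYP-D3(BJ)/def2-SVP in the gas phase, in electronic energy, above the reactant at its lowest located minimum. With zero-point energy included, we write down a 27.0 kcal/mol barrier at ωB97M-V/def2-TZVP//B3LYP-D3(BJ)/def2-SVP in the gas phase, in electronic energy with zero-point energy, above the reactant at its lowest located minimum.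

The enthalpy of activation is the heat content of the transition state minus that of the reactant, with zero-point and thermal energy included. For our step, the board now carries a 26.4 kcal/mol barrier at ωB97M-V/def2-TZVP//B3LYP-D3(BJ)/def2-SVP in the gas phase, in enthalpy, above the reactant at its lowest located minimum. Free energy comes next, with a 28.3 kcal/mol barrier at ωB97M-V/def2-TZVP//B3LYP-D3(BJ)/def2-SVP in the gas phase, in free energy (harmonic, 1 atm), above the reactant at its lowest located minimum. The low modes get their own treatment on the following line, which holds a 27.8 kcal/mol barrier at ωB97M-V/def2-TZVP//B3LYP-D3(BJ)/def2-SVP in the gas phase, in free energy (low modes after Grimme, 1 atm), above the reactant at its lowest located minimum. Now we change the standard state, and the board takes two entries: a 28.3 kcal/mol barrier at ωB97M-V/def2-TZVP//B3LYP-D3(BJ)/def2-SVP in the gas phase, in free energy (harmonic, 1 M), above the reactant at its lowest located minimum, and beside it a 27.8 kcal/mol barrier at ωB97M-V/def2-TZVP//B3LYP-D3(BJ)/def2-SVP in the gas phase, in free energy (low modes after Grimme, 1 M), above the reactant at its lowest located minimum.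

Next we hold the structures still and change the method. Level after level on the same structures (the saddle point and the minima on both sides, from B3LYP-D3(BJ)/def2-SVP), the barrier in electronic energy above the reactant at its lowest located minimum in the gas phase reads 25.1 kcal/mol at B3LYP-D3(BJ)/def2-SVP, 29.1 kcal/mol at B3LYP/6-31G(d), 28.5 kcal/mol at ωB97X-D/6-311+G(d,p) and 29.7 kcal/mol at ωB97M-V/def2-TZVP. Let us set each one against the level that made the geometries. From B3LYP-D3(BJ)/def2-SVP to B3LYP/6-31G(d)//B3LYP-D3(BJ)/def2-SVP the barrier, counted from the reactant at its lowest located minimum, rises by 4.0 kcal/mol; both barriers are in electronic energy in the gas phase. From B3LYP-D3(BJ)/def2-SVP to ωB97X-D/6-311+G(d,p)//B3LYP-D3(BJ)/def2-SVP the barrier, counted from the reactant at its lowest located minimum, rises by 3.4 kcal/mol; both barriers are in electronic energy in the gas phase.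

The continuum models take the last place on this side of the board, one after another. At B3LYP-D3(BJ)/def2-SVP, in electronic energy, a conductor-like polarizable continuum model of acetonitrile in place of the gas phase moves the barrier, counted from the reactant at its lowest located minimum, by 0.6 kcal/mol: the two values count as about the same. At B3LYP-D3(BJ)/def2-SVP, in electronic energy, the SMD (solvation model based on density) continuum model of acetonitrile in place of the gas phase moves the barrier, counted from the reactant at its lowest located minimum, by 0.6 kcal/mol: the two values count as about the same. At B3LYP-D3(BJ)/def2-SVP, in electronic energy, a conductor-like polarizable continuum model of toluene in place of the gas phase moves the barrier, counted from the reactant at its lowest located minimum, by 0.3 kcal/mol: the two values count as about the same. At B3LYP-D3(BJ)/def2-SVP, in electronic energy, the SMD (solvation model based on density) continuum model of toluene in place of the gas phase moves the barrier, counted from the reactant at its lowest located minimum, by 0.2 kcal/mol: the two values count as about the same.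

Where does the step lead?

The step has a reaction energy of -0.5 kcal/mol at B3LYP-D3(BJ)/def2-SVP in the gas phase, in electronic energy, between the minima at the two ends of the path.

It also has a reaction energy of 0.4 kcal/mol at ωB97M-V/def2-TZVP//B3LYP-D3(BJ)/def2-SVP in the gas phase, in electronic energy, between the minima at the two ends of the path.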